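`C=C/[CH:9]=[N+:3](/C)[CH2-:8].C[C:4]#[C:7]C(F)(F)F`

Look at one group only, the group on C7: in one member of this pair it is trifluoromethyl, in the other it is methoxy, and nothing else differs. Both members start from `C=C/[CH:9]=[N+:3](/C)[CH2-:8]`. The trifluoromethyl member brings `C[C:4]#[C:7]C(F)(F)F` to it, and the methoxy member brings `CO[C:7]#[C:4]C`. You can read the whole change for the trifluoromethyl member as `C=C/[CH:9]=[N+:3](/C)[CH2-:8].C[C:4]#[C:7]C(F)(F)F>>C=C[C@@H:9]1[N:3](C)[CH2:8][C:7](C(F)(F)F)=[C:4]1C`, and the methoxy member is drawn the same way, with its own group on C7.

Where does the changed group sit? Right on a reacting atom. Follow the labels: two bonds form, C9-C4 and C8-C7. C4-C7 is drawn triple on the left and double on the right, and C9-N3 goes from double to single. The product holds a ring of five atoms: C9, N3, C8, C7 and C4. C7 carries the group and also takes a new bond.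

That leaves you with questions. What does the swap do to the barrier? How long are the two forming bonds at each transition state? And what charge sits on C7 and on its neighbour C4?

Now the energies: read every energy as electronic energy at ωB97M-V/def2-TZVP on geometries from B3LYP-D3(BJ)/def2-SVP in the gas phase unless the sentence names something else, and every barrier as measured from the separated molecules. What does the swap do to the barrier? From the trifluoromethyl member to the methoxy member the barrier in electronic energy above the separated molecules at ωB97M-V/def2-TZVP//B3LYP-D3(BJ)/def2-SVP in the gas phase goes up by 5.4 kcal/mol, from -4.1 kcal/mol to 1.3 kcal/mol.

Next you go to the two transition states, and you take one convention along: by bond order is meant the Wiberg bond order in the IAO basis, by charge the IAO charge, at B3LYP-D3(BJ)/def2-SVP. The group stands on C7. The bond to ask about next is C8-C7. How long is it in each member? C8-C7 at the transition state of the methoxy member, 2.30 Å, is shorter than that bond at the transition state of the trifluoromethyl member, 2.37 Å. Now move along the triple bond to C4, where the other new bond closes on C9. How long is C9-C4 in each? C9-C4 at the transition state of the trifluoromethyl member, 2.73 Å, is shorter than that bond at the transition state of the methoxy member, 2.90 Å.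

Now hold each member up by itself and compare its two distances. C8-C7 at the transition state of the trifluoromethyl member, 2.37 Å, is shorter than C9-C4, 2.73 Å, and C8-C7 at the transition state of the methoxy member, 2.30 Å, is shorter than C9-C4, 2.90 Å. Where do these saddle points sit on the path? The transition state is early in both members.

What about the charge? Go back to C7, the atom with the group. The charge on C7 at the transition state of the methoxy member, 0.08 e, is more positive than that at the transition state of the trifluoromethyl member, -0.17 e. And at its neighbour, the charge on C4 at the transition state of the trifluoromethyl member, -0.01 e, is more positive than that at the transition state of the methoxy member, -0.16 e. Now cross over to the other molecule, to C9 and C8, the atoms that take up the new bonds. The two members are about the same in the charge on C9 and the charge on C8, all at the transition state.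

Where does the step end, once the ring stands? The reaction energy in electronic energy between the separate, relaxed molecules of the two sides at ωB97M-V/def2-TZVP//B3LYP-D3(BJ)/def2-SVP in the gas phase for the trifluoromethyl member, -86.6 kcal/mol, is higher than that for the methoxy member, -89.6 kcal/mol. You can also read the two barriers a second way, with the energies that come with the geometries themselves: the barrier in electronic energy above the separated molecules at B3LYP-D3(BJ)/def2-SVP in the gas phase for the methoxy member, -1.4 kcal/mol, is higher than that for the trifluoromethyl member, -7.0 kcal/mol.

How do the bond lengths at the transition state go with the barrier in this pair?

In this pair the lower barrier in electronic energy above the separated molecules at ωB97M-V/def2-TZVP//B3LYP-D3(BJ)/def2-SVP in the gas phase goes with the shorter C9-C4 distance at the transition state.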